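`C[C:3]1=[C:7](c2ncco2)[CH2:9][C:6](=[O:5])[CH2:1]1>>C[C:3]([C:7](c1ncco1)=[CH2:9])=[CH2:1].[C-:6]#[O+:5]`

`C[C:3]1=[C:7](c2ccccc2F)[CH2:9][C:6](=[O:5])[CH2:1]1>>C[C:3]([C:7](c1ccccc1F)=[CH2:9])=[CH2:1].[C-:6]#[O+:5]`

One class holds both reactions shown: taken from left to right as drawn, either one is a cheletropic loss of carbon monoxide from a cyclic ketone to a diene.

The single change between the two structures is the group on C7: the oxazol-2-yl member carries an oxazol-2-yl ring there, and the 2-fluorophenyl member a 2-fluorophenyl ring. The oxazol-2-yl ring is attached through the carbon between its oxygen and its nitrogen, the 2-fluorophenyl ring through the carbon next to the one bearing fluorine. On the left-hand side of each member stands one molecule, a five-membered ring ketone: its ring atoms are C6, C9, C7, C3 and C1, C6 carries O5, and C3 and C7 are joined by a double bond. On the right-hand side stand two molecules: an open-chain diene with C9 and C1 as its methylene ends, and carbon monoxide, made up of C6 and O5. In both members C9-C6 and C1-C6 break, so the ring is gone. C9-C7 and C3-C1 rise to double bonds, C7-C3 drops to a single bond, and C6-O5 rises to a triple bond. On both sides the changed group sits directly on C7, an atom whose bonds change: in the ketone C7 is the ring carbon between C3 and C9, and in the diene it is the inner carbon, double-bonded to C9.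

The four reaction energies are computed at B3LYP-D3(BJ)/def2-SVP for the gas phase; reactants and products keep the structures optimised at B3LYP-D3(BJ)/def2-SVP, where their harmonic frequencies are computed as well; reaction energies are ranked with their signs, the more negative being the lower, and not ranked at 1.0 kcal/mol or less apart; for both members the reaction energy is taken between the separate, relaxed molecules of the two sides, right-hand side less left-hand side; each free energy is that of ideal gases at 1 atm and 298.15 K; one molecule ends as two in both reactions: translation and rotation are gained at the cost of vibration, a gain of entropy that the free energy counts and the electronic energy does not.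

For the reaction energy in electronic energy the calculation returns 35.8 kcal/mol for the oxazol-2-yl member and 33.3 kcal/mol for the 2-fluorophenyl member: the 2-fluorophenyl member is lower in reaction energy by 2.5 kcal/mol.

The oxazol-2-yl member's reaction energy in free energy amounts to 21.3 kcal/mol, the 2-fluorophenyl member's to 18.8 kcal/mol; the 2-fluorophenyl member's reaction energy is the lower of the two, by 2.5 kcal/mol.

The 2-fluorophenyl member's reaction energy less the oxazol-2-yl member's equals the energy of an exchange on paper, in which the 2-fluorophenyl member's reaction runs forwards and the oxazol-2-yl member's backwards.

As the kind of energy changes, the oxazol-2-yl member's reaction energy shifts by -14.5 kcal/mol, the 2-fluorophenyl member's by -14.5 kcal/mol; the difference is -2.5 kcal/mol both times: unchanged to the tenth.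

From 264 reactions of this class 320 pairs were formed and counted: signs aside, the median is 14.8 kcal/mol for a reaction energy's shift and 0.3 kcal/mol for a difference's change, and 0.7 kcal/mol bounds the change in eight pairs out of ten; ranking is possible in electronic energy for 192 pairs: in free energy the ranking comes out the same in 163, opposite in none, too close to call in 29; the pairs counted for the class include this pair.

For a pair of the class that was not counted, the difference in electronic energy is kept as the estimate in free energy, with 0.7 kcal/mol either way covering eight cases out of ten; in 163 of the 192 ranked pairs the lower member stays the same; one reaction energy alone shifts by 14.8 kcal/mol in the median, at least double the 0.3 kcal/mol of a difference; whether the harmonic treatment is right in itself, these counts do not say.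

In this pair the difference is the same to the tenth at both settings, within the rule's 0.7 kcal/mol; and the 2-fluorophenyl member keeps the lower reaction energy from electronic energy to free energy.

How often such an estimate holds was counted on some computed cases of the class; for further cases it may hold less often.

B3LYP-D3(BJ)/def2-SVP puts the electronic reaction energies too high: on the same geometries ωB97M-V/def2-TZVP gives +29.1 kcal/mol for the oxazol-2-yl member and +27.3 kcal/mol for the 2-fluorophenyl member.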